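Read what is drawn and take nothing else on trust: `FC(F)(F)[C:8]([O:4][C@@H:1](c1ccncc1)[CH:5]=[CH2:7])=[NH:2]>>FC(F)(F)[C:8](=[O:4])[NH:2][CH2:7]/[CH:5]=[CH:1]\c1ccncc1`. C1 carries the pyridine ring and O4, and it is bonded to C5, whose double bond runs to the terminal carbon C7. O4 links C1 to C8, and C8 carries the trifluoromethyl group and a double bond to N2, which holds one hydrogen. In the amide drawn on the right, N2 is bonded to C7 and to C8, and O4 sits on C8 alone. So N2-C7 forms and O4-C1 breaks, while C8-O4 rises to a double bond and N2-C8 drops to a single bond. C1-C5 rises to a double bond and C5-C7 drops to a single bond.

As drawn, from left to right, this step is a [3,3]-sigmatropic rearrangement of an allylic imidate to an amide (the Overman type).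

From these structures the forecaster reasoned that the two bond changes would be coupled in a single cyclic transition state, so the path should have one stage. The forecaster argued that the trifluoromethyl group would make O4 a good leaving group. It reasoned that the aryl group on C1 would stabilise positive character there as the bond stretched. The forecaster expected O4-C1 to change before N2-C7, and it thought the pyridyl ring would temper that lead without reversing it. The forecaster judged that the stretched breaking bond should keep the transition state central. The forecaster judged the barrier from what rearrangements of this family should demand.

Now the calculation, with its terms fixed. Unless the sentence names something else, read every energy as electronic energy at B3LYP-D3(BJ)/def2-SVP in the gas phase and every barrier as measured from the minimum at the reactant end of the path. The path computed for this step runs through the chair saddle point. Bond orders are Wiberg bond orders in the IAO basis and charges are IAO charges.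

Does the path break into stages at all? The blind forecast that the path would run in one stage holds: the path has a single stage.

How do O4-C1 and N2-C7 stand on the climb? 24% into the stretch of the path in which the bonds change, the electronic energy at B3LYP-D3(BJ)/def2-SVP in the gas phase stands at 26.6 kcal/mol above the minimum at the reactant end of the path; N2-C7 is 2.47 Å long (bond order 0.10), O4-C1 is 1.81 Å long (0.57).

Where does the transition state lie? The transition state is reached at 42% of the stretch of the path in which the bonds change. The blind forecast that the transition state would be central holds: the two forming and breaking bonds have made 44% of their change in bond order at the transition state, on average: by that measure (under 40% early, over 60% late) it is central; where it lies on the way, in per cent of the stretch, is another measure.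

Which of O4-C1 and N2-C7 moves sooner? The blind forecast that O4-C1 would change before N2-C7 along the path holds: along the path N2-C7 lags behind O4-C1. O4-C1 reaches half of its change at 33% of the stretch of the path in which the bonds change, while N2-C7 reaches half of its change at 60% of that stretch.

How high is the saddle point? The calculation gives a 36.6 kcal/mol barrier at ωB97M-V/def2-TZVP//B3LYP-D3(BJ)/def2-SVP in the gas phase, in electronic energy, above the minimum at the reactant end of the path. Beside it stands a 29.7 kcal/mol barrier at B3LYP-D3(BJ)/def2-SVP in the gas phase, in electronic energy, above the minimum at the reactant end of the path. The blind forecast of 28.0 kcal/mol for the barrier in electronic energy above the minimum at the reactant end of the path at B3LYP-D3(BJ)/def2-SVP in the gas phase lies 1.7 kcal/mol under the calculated value and counts as a hit.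

And past the saddle point, what is left of O4-C1? 73% into the stretch of the path in which the bonds change, the electronic energy at B3LYP-D3(BJ)/def2-SVP in the gas phase stands at 19.5 kcal/mol above the minimum at the reactant end of the path; N2-C7 is 1.88 Å long (bond order 0.67), O4-C1 is 2.31 Å long (0.08).

At 73% of that stretch the path is not yet at its end: the energy there lies 41.2 kcal/mol above the minimum at the product end of the path. The whole step comes to a -21.7 kcal/mol reaction energy at B3LYP-D3(BJ)/def2-SVP in the gas phase, in electronic energy, between the minima at the two ends of the path.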